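`C/[N:5]=[C:3](\C(F)(F)F)[N:9]=[N+:4]=[N-:2]>>C[n:5]1[c:3](C(F)(F)F)[n:9][n:4][n:2]1`

`COc1ccc(/[C:3](=[N:5]\C)[N:9]=[N+:4]=[N-:2])cc1>>COc1ccc(-[c:3]2[n:5](C)[n:2][n:4][n:9]2)cc1`

Each of the two reactions drawn here, read from left to right, is an azide-tetrazole ring closure.

Both the trifluoromethyl member and the 4-methoxyphenyl member carry the same open chain: a methyl group on N5, a double bond N5-C3, then the bond C3-N9, and an azide unit running N9, N4, N2, with N4 formally positive and N2 formally negative. Each molecule is an azide attached through N9 to the carbon of a carbon-nitrogen double bond. In both reactions the terminal azide nitrogen N2 bonds to N5: N5-N2 is the new bond, and it closes a five-membered ring of C3, N9, N4, N2 and N5. No bond breaks, and N5-C3, C3-N9 and N4-N2 all remain as bonds of that ring. The one group that differs stands on C3, in reactant and product alike. C3 forms no new bond itself. It is directly bonded to N5, an end of the new bond, and the group therefore lies next to a reacting atom. In the trifluoromethyl member the group is a carbon bearing three fluorines; in the 4-methoxyphenyl member it is a benzene ring joined to C3, with a methoxy group at the opposite ring position. The products are tetrazoles, with four ring nitrogens and one ring carbon, the methyl group on N5 and the varied group on C3.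

The geometries come from B3LYP-D3(BJ)/def2-SVP for both levels; the kind of energy and the medium stay the same throughout: electronic energy, in the gas phase; either member's barrier starts from the reactant at its lowest located minimum; at 1.0 kcal/mol or less a gap counts as too close to call.

For the trifluoromethyl member the barrier at B3LYP/def2-SVP is 15.3 kcal/mol, for the 4-methoxyphenyl member it is 13.4 kcal/mol; between the two lies a gap of 1.9 kcal/mol, the 4-methoxyphenyl member being the lower.

The trifluoromethyl member's barrier stands at 14.6 kcal/mol and the 4-methoxyphenyl member's at 12.8 kcal/mol at B3LYP-D3(BJ)/def2-SVP: the 4-methoxyphenyl member has the lower barrier, by 1.8 kcal/mol.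

Set against B3LYP/def2-SVP, B3LYP-D3(BJ)/def2-SVP moves the trifluoromethyl member's barrier by -0.7 kcal/mol and the 4-methoxyphenyl member's by -0.6 kcal/mol; with its sign, as the 4-methoxyphenyl member's barrier less the trifluoromethyl member's, the gap reads -1.9 kcal/mol and then -1.8 kcal/mol: a move of 0.1 kcal/mol.

Taking the counted pairs of the class together, 424 pairs of 368 reactions, the same change of level moves a barrier by 0.6 kcal/mol in the median and a pair's gap by 0.1 kcal/mol, sizes without sign; eight of ten gaps move by 0.1 kcal/mol or less; of the 86 pairs whose gap is called at B3LYP/def2-SVP, the order at B3LYP-D3(BJ)/def2-SVP is the same in 79, the reverse in none and too close to call in 7; this pair is among those counted.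

Turning to a further pair of the class, the estimate of the gap at B3LYP-D3(BJ)/def2-SVP is the gap at B3LYP/def2-SVP, to within 0.1 kcal/mol in eight cases of ten; a barrier by itself moves by 0.6 kcal/mol in the median, at least twice as far as a gap (0.1 kcal/mol); how true either level is lies outside these numbers.

Worked on this pair: a move of 0.1 kcal/mol, within the allowance of 0.1 kcal/mol; the pair's order holds: the 4-methoxyphenyl member has the lower barrier at B3LYP/def2-SVP and at B3LYP-D3(BJ)/def2-SVP.

How often such an estimate holds was counted on some computed cases of the class; for further cases it may hold less often.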